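Start with what the forecaster had in front of it: the structures, the bonds that change, the level, the medium and the question. Here is the reaction it saw: `[cH:4]1[c:9](C)[c:5](cc(C(C)(C)C)[c:8]1[O:3][CH2:2][CH:11]=[CH2:10])/N=C/c1cnccc1>>c1c(/C=N/[C:5]2C=C([C:8](=[O:3])[C@H:4]([C:9]=2C)[CH2:10][CH:11]=[CH2:2])C(C)(C)C)cncc1`. What could it not see? It saw no number of the calculation, neither an energy nor a distance.

The change drawn is a Claisen rearrangement of an allyl aryl ether.

Now read the reactant with me. The ring carries O3 on C8, and C8 has C4 on one side and the carbon with the tert-butyl group on the other. C4 is joined to C9, which bears a methyl group, and the imine nitrogen sits on C5. The chain on O3 runs C2, C11, C10, with its double bond between C11 and C10. In the product C10 is bonded to C4, O3 is a carbonyl oxygen on C8, and the chain's double bond lies between C2 and C11. So C2-O3 breaks and C10-C4 forms.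

How high should this step be? The forecaster reasoned that the ring gives up its benzene character here, so the barrier should be high. The forecaster expected the tert-butyl group to push the allyl arm toward C4 and to lower the barrier by a small amount. The methyl group on C9 should hinder the incoming C10 and cancel part of that gain. The forecaster thought the imine nitrogen might ease a polarised transition state slightly.

And what of the two reacting bonds? The forecaster pictured a transition state with both of them long. The forecaster reasoned that the breaking of C2-O3 should run a little in front of the making of C10-C4. The forecaster argued that the ring would resist attack, which should keep C10-C4 long.

Now to the calculation. Barriers start from the minimum on the reactant side, in gas-phase electronic energy. A neural network potential named OrbMol v2 yielded both energies and geometries.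

Take the step as a whole, and you get a reaction energy that comes to 5.9 kcal/mol between the minima at either end. How high is the climb? You are looking at a barrier of 37.3 kcal/mol, and the blind forecast of 35.5 kcal/mol for the barrier lies 1.8 kcal/mol under the calculated value. One initial conformer stands behind the barrier.

How far have the bonds come at the transition state? The Wiberg bond orders were computed with GFN2-xTB. For the two bonds drawn as changing, you read a C10-C4 bond order of 0.35 at the transition state and a C2-O3 bond order of 0.36. Within the chain there is a C11-C2 bond order of 1.45 and a C10-C11 bond order of 1.47. The ring offers a C8-C4 bond order of 1.20, a C4-C9 bond order of 1.25 and a C9-C5 bond order of 1.46. On the oxygen you find an O3-C8 bond order of 1.40.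

Now the distances. For the new bond, take a C10-C4 distance of 1.56 Å at the path's end. Beside it stands a C10-C4 distance of 2.14 Å at the transition state, and the guess of 2.35 Å for C10-C4 is 0.21 Å longer than the calculated value. What about the bond to oxygen? Its entry is a C2-O3 distance of 1.42 Å in the path's first minimum. Next to that you have C2-O3 measuring 2.02 Å in the transition state. The forecast of 2.20 Å for C2-O3 is 0.18 Å longer than the calculated value. The potential approximates ωB97M-V/def2-TZVPD. To agree with DFT on like steps, the energy of the saddle point was lowered by three tenths of a kcal/mol.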